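As drawn in `CS[C:5]([O:6][CH2:4][C:3](C1CC1)=[CH2:7])=[S:8]>>CS[C:5](=[O:6])[S:8][CH2:7][C:3](C1CC1)=[CH2:4]`, a cyclopropyl group sits on C3, the middle carbon of the allyl unit, joined through one carbon of its three-membered ring. C3 is bonded to the methylene carbon C4, which bears the oxygen O6, and is double-bonded to the terminal methylene carbon C7. C4 and C7 carry only hydrogen besides these bonds. The reactant is a xanthate: its carbon C5 bears O6, a methylthio group and the thione sulfur S8. The reacting atoms S8, C5, O6, C4, C3 and C7 form a ring of six atoms, and at the saddle point this ring is a boat. S8-C7 forms as a new bond, and O6-C4 breaks in the same step. At the xanthate carbon, C5-O6 rises to a double bond and S8-C5 drops to a single bond. In the allyl unit, C3-C7 drops to a single bond and C4-C3 rises to a double bond. In the product, C5 is a carbonyl carbon between two sulfur atoms, C7 bears S8, and C4 is the new alkene end.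

Of this reaction's class 40 reactions are computed by us and summarised on a card (the numbers of one class's reactions, counted together); each is, as drawn, a [3,3] rearrangement of an O-allylic thiono compound to the S-allylic thiolo compound, drawn as one step; all of them start from an O-allylic S-methyl xanthate, N,N-dimethylthionocarbamate, O-methyl thionocarbonate or thionoester, and bear on the allyl part no group, one group on the middle carbon, or two methyl groups on the carbon that bears oxygen or the far end carbon; the card takes, of each reaction, the path that passes through a boat-shaped saddle point. The setting: electronic energy, ωB97M-V/def2-TZVP//B3LYP-D3(BJ)/def2-SVP, the gas phase; a barrier is measured from the minimum at the reactant end of the path. From 26.7 kcal/mol to 34.3 kcal/mol run the middle eight tenths of the card's barriers; the median of all is 31.5 kcal/mol. Estimating each member by the median of all the others gives a mean absolute error of 2.1 kcal/mol, and 65% of the members come out within two kcal/mol. The estimate for this reaction is 31.5 kcal/mol: the median of the members beside it. 31.5 kcal/mol is the barrier from this reaction's own calculation. Held against the range that eight in ten of the card's barriers fill, this barrier lies inside it. Estimate and calculation agree to the tenth, where the card's mean error is 2.1 kcal/mol. At the saddle point, S8-C7 spans 2.43 Å to 2.67 Å over the card's middle eight tenths, is estimated at 2.58 Å and calculated at 2.61 Å; O6-C4 spans 1.83 Å to 1.94 Å over the card's middle eight tenths, is estimated at 1.90 Å and calculated at 1.93 Å.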